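I start with the drawing. `COc1ccc([C:8]#[N+:5][CH-:6][C:1](C(F)(F)F)=[CH2:7])cc1>>COc1ccc([C:8]2=[N:5][CH:6]=[C:1](C(F)(F)F)[CH2:7]2)cc1` C8 carries a methoxy-substituted phenyl ring and is triple-bonded to N5. N5 bears the formal positive charge. C6 sits next to it, bears one hydrogen and the formal negative charge. C6 is joined to C1. C1 holds the trifluoromethyl group, and its double bond runs out to C7, a methylene end. So C8 and C7 are the two ends of a chain of five atoms: C8, N5, C6, C1, C7.

The step drawn here, read from left to right, is a 1,5-electrocyclisation of a C-vinyl nitrile ylide.

What has to change? One bond forms: C8-C7 is the new bond. No bond breaks. The product holds a five-membered ring. C1-C7 drops to a single bond. C6-C1 rises to a double bond. C8-N5 is drawn triple on the left and double on the right. The phenyl ring stays on C8, and the trifluoromethyl group stays on C1.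

I have my questions. How far apart are C8 and C7 at the saddle point? How far has the new bond come there? What has happened along the chain? How high is the climb, and where does the step end?

I take the saddle point now. By bond order is meant the Wiberg bond order in the IAO basis, by charge the IAO charge, at B3LYP-D3(BJ)/def2-SVP. The optimised saddle point has a C8-C7 distance of 2.45 Å at the transition state, with C8-C7 with a bond order of 0.33. The product has a C8-C7 distance of 1.52 Å at the product end of the path. C8-C7 stands at 25% of its change in bond order at the transition state. This is an early transition state.

Now the chain. Here I find C1-C7 with a bond order of 1.53 at the transition state, C6-C1 with a bond order of 1.32 and C8-N5 with a bond order of 1.86. For the link between N5 and C6 I note C6-N5 with a bond order of 1.39.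

What charge do the two ends of the new bond carry? The calculation has -0.03 e on C8 at the reactant end of the path and then 0.04 e on C8 at the transition state. For the other end I note -0.30 e on C7 at the reactant end of the path and then -0.33 e on C7 at the transition state.

Is there any intermediate stage on the way? The path has a single stage.

Now the height. The setting, unless another is named: electronic energy with zero-point energy, PBE0-D3(BJ)/def2-TZVP//B3LYP-D3(BJ)/def2-SVP, the gas phase, with a barrier measured from the reactant at its lowest located minimum. The climb comes out as an 8.8 kcal/mol barrier at PBE0-D3(BJ)/def2-TZVP//B3LYP-D3(BJ)/def2-SVP in the gas phase, in electronic energy with zero-point energy, above the reactant at its lowest located minimum.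

Does a continuum of acetonitrile change that barrier? At B3LYP-D3(BJ)/def2-SVP, in electronic energy, the SMD (solvation model based on density) continuum model of acetonitrile in place of the gas phase moves the barrier, counted from the reactant at its lowest located minimum, by 0.3 kcal/mol: the two values count as about the same.

Where does the step end? The ring closure ends with a reaction energy of -48.2 kcal/mol at PBE0-D3(BJ)/def2-TZVP//B3LYP-D3(BJ)/def2-SVP in the gas phase, in electronic energy with zero-point energy, between the reactant and the product, each at its lowest located minimum.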